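The methyl member is `C[N:4]=[N+:6]=[N-:7].CCOC[C:9]#[CH:8]>>CCOC[c:9]1[n:7][n:6][n:4](C)[cH:8]1`, and the vinyl member is `C=C[N:4]=[N+:6]=[N-:7].CCOC[C:9]#[CH:8]>>C=C[n:4]1[n:6][n:7][c:9](COCC)[cH:8]1`.

One class holds both reactions shown: taken from left to right as drawn, either one is a 1,3-dipolar cycloaddition of an azide to an alkyne.

One group separates the two drawings: the methyl member carries a methyl group on N4, where the vinyl member carries a vinyl group. That group is bonded directly to N4, one of the atoms whose bonds change, and it sits on N4 on both sides of each reaction. In the vinyl member, the carbon on N4 is double-bonded to a terminal methylene carbon, two bonds away from N4. Each left-hand side holds two separate molecules. One is the azide, a chain of the three nitrogens N4, N6 and N7, with formal charges on N6 and N7. The other is the alkyne, with its triple bond between C8 and C9, a hydrogen on C8 and an ethoxymethyl group on C9. Each right-hand side holds one molecule with a ring of five atoms: N4, N6, N7, C9 and C8. Two bonds are new in both members: N4-C8 forms and N7-C9 forms, and these close the ring. No pair of atoms bonded on the left-hand side comes apart on the right-hand side. The triple bond has become a ring bond between C8 and C9, and the formal charges are absent from the ring.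

What is compared throughout is the reaction energy at B3LYP-D3(BJ)/def2-SVP in the gas phase; for both members the reaction energy is taken between the separate, relaxed molecules of the two sides, right-hand side less left-hand side; reaction energies are ranked with their signs, the more negative being the lower, and not ranked at 1.0 kcal/mol or less apart; the four numbers rest on the structures optimised at B3LYP-D3(BJ)/def2-SVP, on which the harmonic frequencies are computed at the same level; a molecule's zero-point-corrected energy takes in, beside the electronic energy, the energy that its harmonic vibrations keep at absolute zero.

In electronic energy the reaction energy of the methyl member is -76.8 kcal/mol and that of the vinyl member -73.7 kcal/mol; the two differ by 3.1 kcal/mol, with the methyl member the lower.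

The reaction energies in the zero-point-corrected energy are -71.7 kcal/mol (the methyl member) and -69.2 kcal/mol (the vinyl member): a difference of 2.5 kcal/mol, and the methyl member lies lower.

The difference, the vinyl member's reaction energy less the methyl member's, is what a formal exchange would cost or give: the vinyl member's reaction forwards together with the methyl member's backwards.

On going from electronic energy to the zero-point-corrected energy the reaction energy of the methyl member shifts by +5.1 kcal/mol, the one of the vinyl member by +4.5 kcal/mol: the difference goes from +3.1 kcal/mol to +2.5 kcal/mol, a change of 0.6 kcal/mol.

Within the class (420 counted pairs from 327 reactions), by size, reaction energies shift by 5.0 kcal/mol in the median and differences change by 0.1 kcal/mol; eight in ten differences change by no more than 0.3 kcal/mol; 264 pairs can be ranked in electronic energy, and in the zero-point-corrected energy the ranking is unchanged in 255, reversed in none and lost, as too close, in 9; this pair was itself counted.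

Given a further pair from this class, carry the difference in electronic energy over unchanged; eight times out of ten the difference in the zero-point-corrected energy lies within 0.3 kcal/mol of that; the ranking is kept in 255 of 264 ranked pairs; one reaction energy alone shifts by 5.0 kcal/mol in the median, at least double the 0.1 kcal/mol of a difference; whether the harmonic treatment is right in itself, these counts do not say.

For this pair the rule is off by 0.6 kcal/mol, a miss outside the 0.3 kcal/mol that covers eight pairs in ten; and the methyl member keeps the lower reaction energy from electronic energy to the zero-point-corrected energy.

How often such an estimate holds was counted on some computed cases of the class; for further cases it may hold less often.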